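The forecaster thought of a ring closing at its very first look at `C[C:4]#[N+:6][S-:5].C[C:8](C)=[CH:1]OC(F)(F)F>>C[C:4]1=[N:6][S:5][C@H:1](OC(F)(F)F)[C:8]1(C)C`. The step drawn here, read from left to right, is a 1,3-dipolar cycloaddition of a nitrile sulfide to an alkene. Partner A is `C[C:4]#[N+:6][S-:5]`, which bears C4, S5 and N6, and partner B is `C[C:8](C)=[CH:1]OC(F)(F)F`, which bears C1 and C8.

Let us read the drawing slowly, here at the board. In the product, C4, N6, S5, C1 and C8 make up a ring of five atoms. The bonds that form are C4-C8 and S5-C1. On partner B, C1 carries the trifluoromethoxy group and C8 carries two methyl groups. On partner A, C4 carries one methyl group and S5 is the terminal atom.

The forecaster reasoned that the oxygen on C1 would donate into the double bond, which should make C8 the nucleophilic end. It reasoned that C4 would be the electrophilic end of partner A. The main contact should then run between C8 and C4. The forecaster expected S5-C1 to stay long because a large atom like sulfur should make long bonds. The forecaster argued that the methyl groups on C8 and C4 would resist the approach of those two carbons. It reasoned that the terminal sulfur would keep partner A reactive overall. The forecaster judged that these two effects would fix the barrier above the complex of the partners, and it guessed a figure for that barrier. The forecaster guessed a length for each forming bond as well. It pictured partly formed bonds and a ring still open, and it concluded that the transition state would be central.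

Now we turn to the calculation and begin at the top of the path. What kind of point do we have there? The optimised saddle point has a single imaginary frequency of 406i cm-1, and the path has a single stage. We can ask what that mode does to the two contacts. Of the stretching of the two forming bonds in the imaginary mode, C4-C8 makes up 81%.

How long are the contacts at that point? Take the all-carbon contact. The calculation has C4-C8 measuring 2.23 Å at the transition state. The forecast of 2.25 Å for C4-C8 came out 0.02 Å too long, which counts as a hit. At the sulfur end we read S5-C1 measuring 2.74 Å. The forecast of 2.60 Å for S5-C1 came out 0.14 Å too short, which counts as a hit. For scale, we walk on down the path and read C4-C8 measuring 1.54 Å at the product end of the path and S5-C1 measuring 1.84 Å.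

We also want a second yardstick for the bonds. Here by bond order is meant the Wiberg bond order in the IAO basis, by charge the IAO charge, at B3LYP-D3(BJ)/def2-SVP. Back at the saddle point, the two new contacts carry a C4-C8 bond order of 0.29 at the transition state and an S5-C1 bond order of 0.26. The two old bonds of the partners stand beside them with a C4-N6 bond order of 2.17 and a C8-C1 bond order of 1.53. On the scale from one end of the path to the other, C4-C8 stands at 31% of its change in bond order, and S5-C1 stands at 26% of its change in bond order. The two forming bonds have made 29% of their change in bond order on average, and the calculation reports a synchronicity of 0.92 at the transition state. The blind forecast that the transition state would be central does not hold: the transition state is early.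

Where does the charge stand? On the sulfur terminus the path opens with S5 with a charge of -0.15 e at the reactant end of the path and moves on to S5 with a charge of 0.00 e at the transition state. Counted over each partner, the saddle point has a net charge of 0.00 e on partner A at the transition state and a net charge of 0.00 e on partner B at the transition state.

We come to the energies now. Unless something else is named, an energy here is an electronic energy at ωB97M-V/def2-TZVP on geometries from B3LYP-D3(BJ)/def2-SVP in the gas phase, and a barrier is counted from the complex of the two partners. Between the ends of the path stands a -42.1 kcal/mol reaction energy in electronic energy between the minima at the two ends of the path at ωB97M-V/def2-TZVP//B3LYP-D3(BJ)/def2-SVP in the gas phase.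

Let us go back to the two partners and their frontier orbitals. The gap from the HOMO of partner B to the LUMO of partner A at B3LYP-D3(BJ)/def2-SVP, 6.6 eV, is larger than the gap from the HOMO of partner A to the LUMO of partner B at B3LYP-D3(BJ)/def2-SVP, 6.0 eV. Next we bend each partner into the shape it has at the saddle point. The electronic distortion energy of partner A at B3LYP-D3(BJ)/def2-SVP in the gas phase, 17.0 kcal/mol, is larger than that of partner B, 10.8 kcal/mol. Bent that way, the two partners meet with an electronic interaction energy of -17.9 kcal/mol between the two distorted partners at the transition state at B3LYP-D3(BJ)/def2-SVP in the gas phase. Seen from the separated molecules, the climb comes to a 9.9 kcal/mol barrier in electronic energy above the separated molecules at B3LYP-D3(BJ)/def2-SVP in the gas phase.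

Last comes the height we set out to find. Counted from the complex, the step has a 21.8 kcal/mol barrier in electronic energy above the complex of the two partners at ωB97M-V/def2-TZVP//B3LYP-D3(BJ)/def2-SVP in the gas phase. The blind forecast of 14.0 kcal/mol for the barrier in electronic energy above the complex of the two partners at ωB97M-V/def2-TZVP//B3LYP-D3(BJ)/def2-SVP in the gas phase came out 7.8 kcal/mol too low.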